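`COC(=O)[c:9]1[n:1][n:3][n:7](-c2ccccc2Cl)[n:2]1`

Two groups sit on the reacting atoms of this case, a methyl ester group on the ring carbon C9 and an ortho-chlorophenyl group on the ring nitrogen N7, in the reaction `COC(=O)[c:9]1[n:1][n:3][n:7](-c2ccccc2Cl)[n:2]1>>COC(=O)[C:9]#[N+:2][N-:7]c1ccccc1Cl.[N:1]#[N:3]`. As drawn, from left to right, this step is a loss of dinitrogen from a 2-substituted tetrazole to a nitrile imine. The reactant `COC(=O)[c:9]1[n:1][n:3][n:7](-c2ccccc2Cl)[n:2]1` contains a five-membered ring of one carbon and four nitrogens. Within that ring, C9 is bonded to N1 and N2, N7 is bonded to N2 and N3, and N1 and N3 are bonded to each other. The chlorine stands on the carbon of the phenyl ring next to the carbon that is bonded to N7. The ester group is attached to C9 through its carbonyl carbon. Two bonds break in this step: C9-N1 and N7-N3. These two cleavages release N1 and N3 from the ring as dinitrogen, `[N:1]#[N:3]`, where N3-N1 is drawn as a triple bond. The other product, `COC(=O)[C:9]#[N+:2][N-:7]c1ccccc1Cl`, is an open chain. Its C9-N2 bond is drawn as a triple bond, and N2 is bonded to N7. In this chain, C9 has the ester carbonyl carbon and N2 as its two neighbours, while N7 has N2 and the chlorophenyl group as its two neighbours. The drawing places a formal positive charge on N2 and a formal negative charge on N7. Barriers are heights above the reactant at its lowest located minimum; one level serves throughout, B3LYP-D3(BJ)/def2-SVP, and the energies are electronic; every structure stays as optimised in the gas phase; a solvent model changes the energy alone. In a conductor-like polarizable continuum model of acetonitrile this step's barrier is 36.5 kcal/mol; in the SMD (solvation model based on density) continuum model of acetonitrile it is 37.5 kcal/mol; the shift with the change of model is +1.0 kcal/mol. In the class as counted, 274 steps, the shift of the barrier has +1.1 kcal/mol as its median and +0.7 kcal/mol to +1.3 kcal/mol as the span of eight in ten; this step, itself counted, lies within that span. With a further step of the class in view, the barrier in the conductor-like model of acetonitrile plus 1.1 kcal/mol serves as the estimate of the one in the SMD model of acetonitrile, plus or minus 0.4 kcal/mol, the span's greatest distance from the median; the margin takes up the spread of the shift: how near a continuum model comes to a real solvent is another matter. Carried out on this step, the rule gives 36.5 kcal/mol plus 1.1 kcal/mol, that is 37.6 kcal/mol; the calculation in the SMD model of acetonitrile gives 37.5 kcal/mol, a distance of 0.1 kcal/mol, inside the margin; the barrier in the conductor-like model of acetonitrile, left as it is, lies 1.0 kcal/mol from the value computed in the SMD model of acetonitrile.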